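What is the barrier of the step below at each of three levels of theory, and how far apart do those levels put it at this one saddle point?

The step is `[CH2:7]=[N+:1]=[N-:3].CSC1=CC(=O)[CH:5]=[CH:8]C1=O>>CSC1=CC(=O)[C@@H:5]2[N:3]=[N:1][CH2:7][C@@H:8]2C1=O`. In the diazo compound, C7 is the methylene end, bonded to N1, the middle nitrogen, and N3 is the terminal nitrogen. The other molecule is a six-membered ring with two carbonyl groups. C5 and C8 are the two carbons of its unsubstituted ring double bond; each carries one hydrogen and each is bonded to a carbonyl carbon. A methylthio group stands on the neighbouring ring carbon of the carbonyl carbon attached to C8, in the second ring double bond.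

Two bonds form, C7-C8 and N3-C5. C8-C5 drops to a single bond, and so does C7-N1. The product has a new five-membered ring fused to the old six-membered one. The step drawn here, read from left to right, is a 1,3-dipolar cycloaddition of a diazo compound to an alkene.

The saddle point and the minima on both sides were optimised at B3LYP-D3(BJ)/def2-SVP, and at the saddle point the reacting atoms form a ring of five atoms. The levels ωB97M-V/def2-TZVP and ωB97X-D/6-311+G(d,p) are single points on those geometries. What does going to each of them do to the barrier, and what height results?

Unless the sentence names something else, read every energy as electronic energy at B3LYP-D3(BJ)/def2-SVP in the gas phase and every barrier as measured from the separated molecules. From B3LYP-D3(BJ)/def2-SVP to ωB97M-V/def2-TZVP//B3LYP-D3(BJ)/def2-SVP the barrier, counted from the separated molecules, rises by 3.0 kcal/mol; both barriers are in electronic energy in the gas phase. Next, from B3LYP-D3(BJ)/def2-SVP to ωB97X-D/6-311+G(d,p)//B3LYP-D3(BJ)/def2-SVP the barrier, counted from the separated molecules, rises by 2.6 kcal/mol; both barriers are in electronic energy in the gas phase. As for the heights, with the saddle point and the minima on both sides kept as optimised at B3LYP-D3(BJ)/def2-SVP, the barrier in electronic energy above the separated molecules in the gas phase comes to 6.1 kcal/mol at B3LYP-D3(BJ)/def2-SVP, 9.1 kcal/mol at ωB97M-V/def2-TZVP and 8.7 kcal/mol at ωB97X-D/6-311+G(d,p).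

Now the energy between the two sides of the step. The geometry's own level gives a -25.8 kcal/mol reaction energy at B3LYP-D3(BJ)/def2-SVP in the gas phase, in electronic energy, between the separate, relaxed molecules of the two sides. The first of the single points gives a -32.0 kcal/mol reaction energy at ωB97M-V/def2-TZVP//B3LYP-D3(BJ)/def2-SVP in the gas phase, in electronic energy, between the separate, relaxed molecules of the two sides. The second gives a -32.3 kcal/mol reaction energy at ωB97X-D/6-311+G(d,p)//B3LYP-D3(BJ)/def2-SVP in the gas phase, in electronic energy, between the separate, relaxed molecules of the two sides.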